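As drawn, `C[C@@H:9]1[CH2:1][C@H:6]2[CH:3]=[CH:4][C@@H:7]1[CH:11]=[CH:8]2` and `COC(=O)[C@H:9]1[CH2:1][C@H:6]2[CH:3]=[CH:4][C@@H:7]1[CH:11]=[CH:8]2` have the same carbon skeleton. Two bridgehead carbons, C6 and C7, are joined by three bridges: C8 and C11 with a double bond between them, C3 and C4 with a double bond between them, and the saturated pair C1 and C9. C1 is a methylene. C9 carries the one group that differs, methyl in the first member and methoxycarbonyl in the second. The group stands on a reacting atom: C6-C1 and C7-C9 break, C9-C1 rises to a double bond, the saturated pair leaves as an alkene, and the six remaining carbons end as benzene.

The forecaster reasoned that C9 would develop a p orbital as C7-C9 lengthened. It thought that a carbonyl group on C9 would conjugate with that orbital and stabilize the transition state. It judged that a methyl group could give only weak help of this kind. The forecaster expected the methoxycarbonyl member to have the lower barrier. The forecaster also expected the substituent effect to stay muted.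

Unless something else is named, an energy here is an electronic energy at ωB97M-V/def2-TZVP on geometries from B3LYP-D3(BJ)/def2-SVP in the gas phase, and a barrier is counted from the reactant at its lowest located minimum. The blind forecast that the methoxycarbonyl member would have the lower barrier holds: the barrier in electronic energy above the reactant at its lowest located minimum at ωB97M-V/def2-TZVP//B3LYP-D3(BJ)/def2-SVP in the gas phase for the methyl member, 35.5 kcal/mol, is higher than that for the methoxycarbonyl member, 30.0 kcal/mol. Between the two members, the barrier in electronic energy above the reactant at its lowest located minimum at ωB97M-V/def2-TZVP//B3LYP-D3(BJ)/def2-SVP in the gas phase of the methoxycarbonyl member lies 5.5 kcal/mol below that of the methyl member. On the size of this gap, the blind forecast of 2.0 kcal/mol for the gap by which the methoxycarbonyl member would lie below the other, both barriers taken in electronic energy above the reactant at its lowest located minimum at ωB97M-V/def2-TZVP//B3LYP-D3(BJ)/def2-SVP in the gas phase, came out 3.5 kcal/mol too small.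

Each member's transition state comes next, beginning with the bond at the substituted carbon. There, C7-C9 at the transition state of the methyl member, 2.14 Å, is shorter than that bond at the transition state of the methoxycarbonyl member, 2.24 Å. The other breaking bond belongs to the methylene end, and C6-C1 at the transition state of the methoxycarbonyl member, 1.94 Å, is shorter than that bond at the transition state of the methyl member, 2.07 Å. Set side by side inside one structure, C6-C1 at the transition state of the methyl member, 2.07 Å, is shorter than C7-C9, 2.14 Å, and C6-C1 at the transition state of the methoxycarbonyl member, 1.94 Å, is shorter than C7-C9, 2.24 Å.

The lengths can be set beside bond orders, and bond orders are Wiberg bond orders in the IAO basis, at B3LYP-D3(BJ)/def2-SVP. For C7-C9, the share of its change in bond order that C7-C9 has made at the transition state of the methoxycarbonyl member, 59%, is larger than that at the transition state of the methyl member, 52%. For C6-C1, the share of its change in bond order that C6-C1 has made at the transition state of the methyl member, 48%, is larger than that at the transition state of the methoxycarbonyl member, 41%. Inside the two structures, C7-C9 and C6-C1 are about equally far along at the transition state of the methyl member, while C7-C9 is further along than C6-C1 at the transition state of the methoxycarbonyl member. The transition state is central in both members.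

At the end of the step, the reaction energy in electronic energy between the separate, relaxed molecules of the two sides at ωB97M-V/def2-TZVP//B3LYP-D3(BJ)/def2-SVP in the gas phase for the methyl member, -1.9 kcal/mol, and that for the methoxycarbonyl member, -1.2 kcal/mol, are about the same. In the calculation's second set of energies, the barrier in electronic energy above the reactant at its lowest located minimum at B3LYP-D3(BJ)/def2-SVP in the gas phase for the methyl member, 28.5 kcal/mol, is higher than that for the methoxycarbonyl member, 22.6 kcal/mol.

Does the C6-C1 distance go along with the barrier here?

In this pair the lower barrier in electronic energy above the reactant at its lowest located minimum at ωB97M-V/def2-TZVP//B3LYP-D3(BJ)/def2-SVP in the gas phase goes with the shorter C6-C1 distance at the transition state.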